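Which bonds have to be made and broken in `C[C@@:2]1(c2cc(F)cc(F)c2)[CH2:1][C:4](=O)[O:5]1>>C[C:2](c1cc(F)cc(F)c1)=[CH2:1].O=[C:4]=[O:5]`?

As drawn, from left to right, this step is a loss of carbon dioxide from a beta-lactone ([2+2] cycloreversion to an alkene).

Two bonds break, C1-C4 and C2-O5. No bond joins a new pair of atoms. C1-C2 rises to a double bond, and O5-C4 rises to a double bond.

What is the molecule on the left? It is a four-membered ring of three carbons and one oxygen. Its members run from the methylene carbon C1 to C2, from C2 to the ring oxygen O5, from O5 to the carbonyl carbon C4, and from C4 back to C1.

What sits at the reacting atoms? C2 bears a methyl group and a phenyl ring with a fluorine atom at each of its two meta positions. With C1 and O5, these make four different partners, and C2 is drawn as a stereocentre with one defined configuration. C1 bears two hydrogens, and C4 carries the carbonyl oxygen outside the ring.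

What stands on the right? There are two molecules. One is carbon dioxide, with C4 at its centre between O5 and the carbonyl oxygen. The other is an alkene whose methylene end is C1 and whose other alkene carbon, C2, is no stereocentre.

Each reaction energy is taken between the separate, relaxed molecules of the two sides; all energies are electronic energies in the gas phase; only the level of the energy changes: the geometries are those of B3LYP-D3(BJ)/def2-SVP.

For this step the calculation gives a reaction energy of -12.9 kcal/mol at B3LYP/def2-SVP and of -9.0 kcal/mol at B3LYP-D3(BJ)/def2-SVP, a shift of +3.9 kcal/mol.

Over 172 counted steps of this class, the median shift is +4.2 kcal/mol, with eight of ten between +3.4 kcal/mol and +4.8 kcal/mol; among those counted, this step lies inside that span.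

For a further step of this class, add 4.2 kcal/mol to its reaction energy at B3LYP/def2-SVP to estimate the one at B3LYP-D3(BJ)/def2-SVP, with a margin of 0.8 kcal/mol, as far as that span reaches from the median; such a margin covers the move from one level to the other and says nothing of the error left at the second.

Worked on this step, -12.9 kcal/mol plus 4.2 kcal/mol makes -8.7 kcal/mol; at B3LYP-D3(BJ)/def2-SVP the calculation gives -9.0 kcal/mol; the difference, 0.3 kcal/mol, is inside the margin.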